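`C[C@@:3]12[C@@H](CC#N)C[C@@H:8]([CH:7]=[N:4]1)[N:5]=[N:6]2`

The bonds that have to be broken are C3-N6 and N5-C8, and the step that breaks them is drawn as `C[C@@:3]12[C@@H](CC#N)C[C@@H:8]([CH:7]=[N:4]1)[N:5]=[N:6]2>>C[C:3]1=[N:4][CH:7]=[CH:8]C[C@@H]1CC#N.[N:5]#[N:6]`. The step drawn here, read from left to right, is a retro-Diels-Alder loss of dinitrogen from the bicyclic adduct of an azine and an alkene.

The reactant holds eight ring atoms: two bridgeheads, C3 and C8, joined by three bridges of two atoms each. The first bridge is N4 and C7, linked by a double bond, with N4 attached to C3 and C7 attached to C8; C7 bears one hydrogen. The second is the pair N5 and N6, also linked by a double bond, with N6 attached to C3 and N5 attached to C8. The third consists of two saturated carbons: a ring carbon on C3 that carries a cyanomethyl group and a methylene on C8. Any two of these bridges, with the bridgeheads, make a six-membered ring. Beyond its three ring bonds, C3 carries a methyl group, while C8 carries one hydrogen. The cyano group lies outside the ring system, and its atoms take no part in the bond changes.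

The sole pair of bonds lost is C3-N6 and N5-C8, and no bond forms between atoms that were unconnected. The pair N5 and N6 becomes dinitrogen, as N6-N5, drawn double in the reactant, rises to a triple bond. In the same step C3-N4 rises to a double bond, C7-N4 drops to a single bond, and C8-C7 rises to a double bond. The organic product is a single six-membered ring with N4 as its one nitrogen atom, in which C3 is an imine carbon bearing the methyl group and C7 and C8 form an alkene, each with one hydrogen. Of the three stereocentres drawn in the reactant, C3, C8 and the cyanomethyl-bearing carbon, the product retains that of the cyanomethyl-bearing carbon.

In this class one molecule passes through the saddle point; level, geometries and harmonic frequencies: B3LYP-D3(BJ)/def2-SVP; an ideal gas, 298.15 K, 1 atm; barriers count from the reactant at its lowest located minimum. From electronic to Gibbs free energy a barrier adds three changes: zero-point energy, thermal enthalpy, and entropy times minus the temperature. 7.2 kcal/mol in electronic energy, 4.9 kcal/mol in free energy: a correction of -2.3 kcal/mol. One molecule keeps its translation and nearly all its rotation: the entropy term alone comes to -0.7 kcal/mol. Four in five of 214 counted reactions of the class show a correction from -2.4 kcal/mol to -1.9 kcal/mol, median -2.2 kcal/mol; here it lies inside that range. Among these reactions a correction of -2.2 kcal/mol brought the electronic barrier to the one in free energy, within a margin of 0.3 kcal/mol, in at least four cases in five. For this reaction the median correction gives 5.0 kcal/mol, the computed barrier 4.9 kcal/mol: a gap of 0.1 kcal/mol, inside the margin.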